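Which of the two ways of adding `c1ccc([C:9]#[N+:3][S-:4])cc1` across the triple bond of `CC(C)[C:6]#[C:8]C` has the lower barrier, and how do the two transition states compare?

Start with the drawn structures. In the phenyl-bearing molecule, C9 carries the phenyl ring and is triple-bonded to N3, and N3 in turn carries S4. N3 has a formal positive charge and S4 a formal negative charge. C9, N3 and S4 thus form a chain of three atoms, and neither N3 nor S4 bears a substituent. The other molecule is an alkyne with two different alkyl groups: C6 bears an isopropyl group and C8 a methyl group. The two ends of the chain, C9 and S4, can each bond to either alkyne carbon, and this gives two pairings.

Path 1 is drawn as `c1ccc([C:9]#[N+:3][S-:4])cc1.CC(C)[C:6]#[C:8]C>>CC(C)[c:6]1[s:4][n:3][c:9](-c2ccccc2)[c:8]1C`. Here C9-C8 forms and S4-C6 forms, and the product is `Cc1c(-c2ccccc2)nsc1C(C)C`. In this product the methyl group stands on the ring carbon next to the phenyl-bearing carbon, and the isopropyl group stands on the ring carbon bonded to sulfur. Path 2 is drawn as `c1ccc([C:9]#[N+:3][S-:4])cc1.CC(C)[C:6]#[C:8]C>>CC(C)[c:6]1[c:9](-c2ccccc2)[n:3][s:4][c:8]1C`. Here C9-C6 forms and S4-C8 forms, and the product is `Cc1snc(-c2ccccc2)c1C(C)C`. The two groups have changed places: the isopropyl group now stands beside the phenyl-bearing carbon, and the methyl group stands on the carbon bonded to sulfur. Both paths make two new bonds and close a five-membered ring of sulfur, nitrogen and three carbons.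

From the structures alone one would expect the two alkyne carbons to be nearly alike electronically, since an isopropyl and a methyl group should differ only marginally in their push toward the triple bond. The forecaster reasoned that the choice would then fall to the room around the groups. It reasoned that the bond to C9 should be the shorter and more advanced one at the transition state, with the sulfur-carbon bond longer and looser. An isopropyl group on the carbon pairing with C9 would then have to sit close to the phenyl ring, whereas one on the carbon pairing with S4 would have room. The forecaster expected a weak electronic bias in the same direction, with the alkyne carbon next to the isopropyl group best suited to accept the sulfur lone pair. The forecaster expected that path 1 would have the lower barrier.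

Energies are given in electronic energy at ωB97M-V/def2-TZVP//B3LYP-D3(BJ)/def2-SVP in the gas phase and a barrier is counted from the separated molecules, unless something else is named. For the barriers, the blind forecast that path 1 would have the lower barrier does not hold: the barrier in electronic energy above the separated molecules at ωB97M-V/def2-TZVP//B3LYP-D3(BJ)/def2-SVP in the gas phase on path 1, 14.1 kcal/mol, and that on path 2, 14.2 kcal/mol, are about the same.

Now to the saddle points themselves. The optimised structure on path 1 has C9-C8 at 2.32 Å and S4-C6 at 2.71 Å at the transition state of path 1. Its counterpart on path 2 has C9-C6 at 2.33 Å and S4-C8 at 2.71 Å at the transition state of path 2. Bond orders are Wiberg bond orders in the IAO basis, at B3LYP-D3(BJ)/def2-SVP. How far have the forming bonds come on that measure? At the transition state of path 1, S4-C6 and C9-C8 are about equally far along, and S4-C8 and C9-C6 are about equally far along at the transition state of path 2. As for the position on the reaction path, the transition state is early in both paths. Set side by side, the two paths are about the same in the mean share of their change in bond order that the two forming bonds have made and the synchronicity, all at the transition state.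

As to the size of the gap, the barrier in electronic energy above the separated molecules at ωB97M-V/def2-TZVP//B3LYP-D3(BJ)/def2-SVP in the gas phase of path 2 and that of path 1 lie 0.1 kcal/mol apart, which counts as about the same. Path 1 and path 2 lie too close to name a winner.

The products come next, and the reaction energy in electronic energy between the separate, relaxed molecules of the two sides at ωB97M-V/def2-TZVP//B3LYP-D3(BJ)/def2-SVP in the gas phase on path 1, -82.6 kcal/mol, is lower than that on path 2, -80.5 kcal/mol. For a second pair of barriers, the barrier in electronic energy above the separated molecules at B3LYP-D3(BJ)/def2-SVP in the gas phase on path 1, 10.2 kcal/mol, and that on path 2, 10.3 kcal/mol, are about the same.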